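`C/[N+:8]([CH2-:7])=[CH:6]/c1ccccc1.C[C:5]#[CH:1]`

Let us begin with what sits on the reacting atoms. C6 carries a phenyl group and a hydrogen, C7 is a bare methylene end with the formal negative charge, and N8 between them bears a methyl group and the formal positive charge. On the other partner, C1 is the terminal alkyne carbon with its hydrogen, and C5 carries a methyl group. We put the whole step on the board: `C/[N+:8]([CH2-:7])=[CH:6]/c1ccccc1.C[C:5]#[CH:1]>>C[N:8]1[CH2:7][C:5](C)=[CH:1][C@H:6]1c1ccccc1`. As drawn, from left to right, this step is a 1,3-dipolar cycloaddition of an azomethine ylide to an alkyne. Two bonds form, C6-C1 and C7-C5, the C6-N8 double bond becomes single, and the product is a ring of five atoms with a double bond between C5 and C1.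

How high should the climb be? From the structures one would expect a strong donor in the ylide, with no ester or cyano group on either terminus. The forecaster thought that such a ylide would add to a plain alkyne with very little resistance. It reasoned that the phenyl group on C6 would nudge the climb up a little, and that the methyl group on C5 would act as a mild brake. The forecaster reasoned that trading one alkyne pi bond and the delocalized ylide for two new single bonds would be very favourable. It expected lost phenyl conjugation and some eclipsing in the ring to trim that gain a little.

Before any energy goes on the board, we fix our convention: unless the sentence names something else, read every energy as electronic energy at ωB97M-V/def2-TZVP on geometries from B3LYP-D3(BJ)/def2-SVP in the gas phase and every barrier as measured from the separated molecules. The calculation places the saddle point at a barrier of 3.8 kcal/mol in electronic energy above the separated molecules at ωB97M-V/def2-TZVP//B3LYP-D3(BJ)/def2-SVP in the gas phase. On the climb itself, the blind forecast of 9.0 kcal/mol for the barrier in electronic energy above the separated molecules at ωB97M-V/def2-TZVP//B3LYP-D3(BJ)/def2-SVP in the gas phase was 5.2 kcal/mol too high.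

Now we change the kind of energy at this same saddle point. Next on the board comes a barrier of 5.1 kcal/mol in electronic energy with zero-point energy above the separated molecules at ωB97M-V/def2-TZVP//B3LYP-D3(BJ)/def2-SVP in the gas phase. Then we write a barrier of 4.5 kcal/mol in enthalpy above the separated molecules at ωB97M-V/def2-TZVP//B3LYP-D3(BJ)/def2-SVP in the gas phase. The free energy enters with a barrier of 16.6 kcal/mol in free energy (harmonic, 1 atm) above the separated molecules at ωB97M-V/def2-TZVP//B3LYP-D3(BJ)/def2-SVP in the gas phase. Treating the low modes differently, we have a barrier of 16.9 kcal/mol in free energy (low modes after Grimme, 1 atm) above the separated molecules at ωB97M-V/def2-TZVP//B3LYP-D3(BJ)/def2-SVP in the gas phase.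

The standard state of a free energy for dissolved species is the fixed concentration, molar here in place of a fixed gas pressure, at which every species is counted. That gives us a barrier of 14.7 kcal/mol in free energy (harmonic, 1 M) above the separated molecules at ωB97M-V/def2-TZVP//B3LYP-D3(BJ)/def2-SVP in the gas phase. With the low modes treated after Grimme, we arrive at a barrier of 15.0 kcal/mol in free energy (low modes after Grimme, 1 M) above the separated molecules at ωB97M-V/def2-TZVP//B3LYP-D3(BJ)/def2-SVP in the gas phase.

Where do we start the count? The two partners also form a complex at the reactant end of the path. From that minimum, the calculation has a barrier of 7.8 kcal/mol in electronic energy above the complex of the two partners at ωB97M-V/def2-TZVP//B3LYP-D3(BJ)/def2-SVP in the gas phase. The free energy from the same start comes to a barrier of 10.0 kcal/mol in free energy (low modes after Grimme, 1 M) above the complex of the two partners at ωB97M-V/def2-TZVP//B3LYP-D3(BJ)/def2-SVP in the gas phase.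

Where does the step lead? The path ends with a reaction energy of -80.5 kcal/mol in electronic energy between the minima at the two ends of the path at ωB97M-V/def2-TZVP//B3LYP-D3(BJ)/def2-SVP in the gas phase. The lighter level has a reaction energy of -75.2 kcal/mol in electronic energy between the minima at the two ends of the path at B3LYP-D3(BJ)/def2-SVP in the gas phase. The relaxed molecules show a reaction energy of -84.4 kcal/mol in electronic energy between the separate, relaxed molecules of the two sides at ωB97M-V/def2-TZVP//B3LYP-D3(BJ)/def2-SVP in the gas phase. The blind forecast of -56.0 kcal/mol for the reaction energy in electronic energy between the separate, relaxed molecules of the two sides at ωB97M-V/def2-TZVP//B3LYP-D3(BJ)/def2-SVP in the gas phase was 28.4 kcal/mol too high.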